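The question is what happens in the step `CO/[CH:5]=[CH:3]/COC/[CH:4]=[CH:8]/[CH:2]=[CH:7]/C>>CO[C@H:5]1[C@@H:7](C)[CH:2]=[CH:8][C@H:4]2COC[C@@H:3]21`: which bonds change, how high the barrier is, and what the transition state looks like.

The forecaster pictured the chain from C4 through C8 and C2 to C7 as the diene and the double bond C5-C3 as the dienophile. The step drawn here, read from left to right, is an intramolecular Diels-Alder reaction. In the drawing, C7 carries a methyl group and C5 a methoxy group. A tether of a methylene, the ether oxygen and a second methylene joins C3 to C4. Two bonds form, C7-C5 and C4-C3. The new bond C4-C3 closes a five-membered ring that holds the ether oxygen, and the new bond C7-C5 closes a six-membered ring of C5, C7, C2, C8, C4 and C3. The two rings share C4-C3. In the product C2-C8 rises to a double bond, while C7-C2, C8-C4 and C5-C3 each drop to a single bond.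

The forecaster reasoned that the methoxy group would make the dienophile electron-rich. It judged that the methyl group would perturb the diene only weakly. The electronic pairing should then be mismatched. The forecaster assumed that the reaction would not be strongly accelerated. The forecaster expected the tether to lower the entropic cost, and the tether should also have to bend to bring C3 over C4. The forecaster inferred its barrier from this weak electronic help and this bending tether. For the lengths, the forecaster expected C4-C3 to be the shorter forming bond because the tether would pull it in and it would form at the carbon remote from the methoxy group. C7-C5 should be the longer one, since it would join the methyl-bearing end to the carbon where positive character should build. Bond formation overall was expected to stand roughly midway, so the transition state should be central.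

Now to the calculation. The path taken up here runs through a trans transition state. The saddle point has a single imaginary frequency of 513i cm-1, and the path runs in one stage.

The height of the climb comes next. What follows is free energy (low modes after Grimme, 1 M) at ωB97M-V/def2-TZVP on geometries from B3LYP-D3(BJ)/def2-SVP in the gas phase, with each barrier counted from the minimum at the reactant end of the path, wherever nothing else is named. In the calculation, on the geometries optimised at B3LYP-D3(BJ)/def2-SVP, the saddle point's and those of the minima on both sides, the barrier in free energy (low modes after Grimme, 1 M) above the minimum at the reactant end of the path in the gas phase comes to 26.4 kcal/mol at B3LYP-D3(BJ)/def2-SVP, 28.9 kcal/mol at B3LYP-D3(BJ)/def2-TZVP, 28.2 kcal/mol at M06-2X/6-31G(d), 31.5 kcal/mol at ωB97X-D/6-311+G(d,p) and 31.1 kcal/mol at ωB97M-V/def2-TZVP. The blind forecast of 27.0 kcal/mol for the barrier in free energy (low modes after Grimme, 1 M) above the minimum at the reactant end of the path at ωB97M-V/def2-TZVP//B3LYP-D3(BJ)/def2-SVP in the gas phase turned out 4.1 kcal/mol too low. What remains on the energy side is the whole step, for which the calculation has a reaction energy that comes to -23.6 kcal/mol in free energy (low modes after Grimme, 1 M) between the minima at the two ends of the path at ωB97M-V/def2-TZVP//B3LYP-D3(BJ)/def2-SVP in the gas phase.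

The next matter is the geometry of the saddle point. The optimised structure has C7-C5 measuring 2.38 Å at the transition state. The forecast of 2.42 Å for C7-C5 turned out 0.04 Å too long, which counts as a hit. At the other forming bond the same structure has C4-C3 measuring 2.07 Å. The forecast of 2.15 Å for C4-C3 turned out 0.08 Å too long, which counts as a hit. For scale, the two bonds end up with C7-C5 measuring 1.57 Å at the product end of the path and C4-C3 measuring 1.54 Å.

How far have the bonds come? Bond orders are Wiberg bond orders in the IAO basis and charges are IAO charges, at B3LYP-D3(BJ)/def2-SVP. The two forming bonds stand at a bond order of 0.32 for C7-C5 at the transition state and a bond order of 0.44 for C4-C3. Along the chain of the diene the saddle point carries a bond order of 1.40 for C2-C8, a bond order of 1.48 for C7-C2 and a bond order of 1.40 for C8-C4. The bond of the dienophile has a bond order of 1.39 for C5-C3. The motion over the saddle point involves both forming bonds: C7-C5 makes up 47% of the stretching of the two forming bonds in the imaginary mode, and C4-C3 makes up 53% of the stretching of the two forming bonds in the imaginary mode. Counted along the path, C7-C5 has covered 34% of the way to its product bond order at the transition state, and C4-C3 has covered 46% of the way to its product bond order. The two forming bonds have made 40% of their change in bond order on average. The blind forecast that the transition state would be central does not hold: the transition state is early.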